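`O=C[C:9](=[CH2:5])[CH2:4][CH2:2][C:3](C=O)=[CH2:7]`

The ring to look at has six atoms, C5, C9, C4, C2, C3 and C7, and at the transition state it is a chair; the step it belongs to is `O=C[C:9](=[CH2:5])[CH2:4][CH2:2][C:3](C=O)=[CH2:7]>>O=C[C:9]([CH2:5][CH2:7][C:3](C=O)=[CH2:2])=[CH2:4]`. Read the left side as drawn. It is an open chain of six carbons running from C5 to C7, with an aldehyde group on C9 and another on C3. C5 is a methylene end, double-bonded to C9, and C7 is a methylene end, double-bonded to C3. Between the two carbons that hold the aldehydes lie C4 and C2, two plain methylene carbons joined by a single bond. Two alkenes are kept apart by two saturated carbons, which is the layout of a Cope rearrangement.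

Now the bonds. C5-C7 forms and joins the two methylene ends. C4-C2 breaks and opens the link in the middle of the chain. C9-C4 rises to a double bond, and C2-C3 rises to a double bond. C5-C9 drops to a single bond, and C3-C7 drops to a single bond. That makes one bond made and one bond broken, with each double bond moved one place along the chain, all in the same step.

Then read the right side. C9 still holds its aldehyde, now with C4 as its methylene end, and C3 still holds its aldehyde, now with C2 as its methylene end. C5 and C7 have become the two plain methylene carbons in the middle. Erase the labels and the right side is the same molecule as the left, `C=C(C=O)CCC(=C)C=O`. The step turns this molecule into itself, and the labels alone tell which carbons have changed roles.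

Energies are electronic, at B3LYP-D3(BJ)/def2-SVP; the barrier is counted from the minimum at the reactant end of the path; each number in a solvent rests on single points at the gas-phase geometries and is set against the gas phase; 0.5 kcal/mol or less counts as about the same. Computed, this rearrangement has a barrier of 25.3 kcal/mol in the gas phase. With the conductor-like model, acetonitrile lowers the barrier by 2.3 kcal/mol; toluene lowers it by 1.2 kcal/mol. With SMD, acetonitrile lowers the barrier by 3.6 kcal/mol; toluene lowers it by 2.4 kcal/mol. The two continuum models part most for acetonitrile: SMD gives a barrier 1.3 kcal/mol lower than the conductor-like model. The aldehyde groups stay on C9 and C3 from one side of the step to the other. The charges are IAO charges. The labelled atoms are the chain carbons C5, C9, C4, C2, C3 and C7 as drawn, and at them C5-C7 forms, C4-C2 breaks, C9-C4 rises to a double bond, C2-C3 rises to a double bond, C5-C9 drops to a single bond and C3-C7 drops to a single bond. Signs aside, the labelled atoms bear about as much charge at the transition state as at the reactant end of the path. Of every 100 steps computed alike whose labelled atoms bear about as much charge, signs aside, at the transition state, acetonitrile in the conductor-like model lowers the barrier in 51, leaves it about the same in 33 and raises it in 16: this step is one of the 51 with the lower barrier; in SMD acetonitrile lowers this step's barrier.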